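In the carbodiimide `C[N:9]=[C:6]=[N:1]c1ccccn1`, a methyl group sits on N9 and a pyridine ring sits on N1, attached through the ring carbon next to the ring nitrogen, and C6 is the central carbon between these two nitrogens. The partner `C[C:3](=[O:8])[OH:10]` is acetic acid, whose C3 is the carboxyl carbon; O8 is its carbonyl oxygen and O10 its hydroxyl oxygen, which carries H10. With its atoms labelled, the step is drawn as `C[N:9]=[C:6]=[N:1]c1ccccn1.C[C:3](=[O:8])[OH:10]>>C/[N:9]=[C:6](/[NH:1]c1ccccn1)[O:8][C:3](C)=[O:10]`. The step drawn here, read from left to right, is an addition of a carboxylic acid to a carbodiimide over a ring of six, giving the O-acylisourea. The product `C/[N:9]=[C:6](/[NH:1]c1ccccn1)[O:8][C:3](C)=[O:10]` is a single molecule that holds every atom of both partners. Two bonds are new on the product side. N1-H10 forms, and N1 now bears a hydrogen beside the pyridine ring. C6-O8 forms, and the carbonyl oxygen of the acid becomes the link between C6 and C3. One bond is gone: O10-H10 breaks, and O10 no longer carries a hydrogen. N1-C6 drops to a single bond. O8-C3 drops to a single bond as well, and C3-O10 rises to a double bond, leaving O10 as the carbonyl oxygen of the acetyl group on O8. Each reaction energy is the difference between the separate, relaxed molecules of the two sides: what the product side has, less what the reactant side has; geometries, harmonic frequencies and energies are all computed at B3LYP-D3(BJ)/def2-SVP in the gas phase; the class is one in which two molecules become one; ideal gases, 1 atm for each species, 298.15 K: so the free energies are defined; the entropy term is the step's change of entropy times minus the temperature, and entropy that is lost gives that term a plus sign. This step has an electronic reaction energy of -20.8 kcal/mol; in free energy it stands at -5.6 kcal/mol: a correction of +15.2 kcal/mol. Two molecules end as one, so free motion has turned into vibration: the entropy term alone comes to +13.2 kcal/mol; zero-point energy and thermal enthalpy make up the other +2.0 kcal/mol of the correction. Leaving the class aside and counting all 30,148 computed steps in which two molecules become one, none larger than 28 non-hydrogen atoms, the median of the corrections is +18.1 kcal/mol and four in five fall between +16.0 kcal/mol and +19.8 kcal/mol; so the rule by the count of molecules reads, for a step of no known class: its electronic reaction energy plus 18.1 kcal/mol, with 2.1 kcal/mol as the margin. That count is mostly of cycloadditions, though, and a whole class of any kind can lie outside its margin, often at about 15 kcal/mol. For the 71 steps counted in this class alone the correction has a median of +15.3 kcal/mol and spans +14.6 kcal/mol to +16.4 kcal/mol in four cases of five; this step's own correction lies inside that range. Knowing the class sharpens the estimate: add 15.3 kcal/mol to the electronic reaction energy of a further step to reach the one in free energy, margin 1.1 kcal/mol, the greatest distance from the median inside that range; at least four in five of the counted steps lie within it; what the margin covers is the correction's spread, not the error of a reaction energy. For this step the estimate by the count of molecules is -2.7 kcal/mol, the computed value -5.6 kcal/mol: 2.9 kcal/mol away, outside the count's margin of 2.1 kcal/mol. The class's rule yields -20.8 kcal/mol plus 15.3 kcal/mol, that is -5.5 kcal/mol, and leaves 0.1 kcal/mol to the computed -5.6 kcal/mol: inside the class's margin of 1.1 kcal/mol; on this step the class's rule is the closer of the two.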